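`[F:4][C:5][F:7].CC(C)(C=O)[C:3]#[CH:8]`

Let us start with what is on the board. C5 carries two fluorines, F4 and F7, and nothing else. C8 is the alkyne end with one hydrogen. C3 is the other alkyne carbon, and it is joined to a quaternary carbon that bears two methyl groups and an aldehyde group. Here is the step as drawn: `[F:4][C:5][F:7].CC(C)(C=O)[C:3]#[CH:8]>>CC(C)(C=O)[C:3]1=[CH:8][C:5]1([F:4])[F:7]`. As drawn, from left to right, this step is an addition of a singlet carbene to an alkyne (a cyclopropene forms). In the product C5 is bonded to both alkyne carbons, so C5-C8 and C5-C3 form, and a three-membered ring of C3, C8 and C5 closes. C8-C3 is drawn triple on the left and double on the right.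

How high is the barrier to this step? And when we quote that barrier, which kind of energy do we mean, and which level of theory? We begin by fixing a convention. What follows is electronic energy at ωB97M-V/def2-TZVP on geometries from B3LYP-D3(BJ)/def2-SVP in the gas phase, with each barrier counted from the separated molecules, wherever nothing else is named. The step then has a barrier of 13.3 kcal/mol at ωB97M-V/def2-TZVP//B3LYP-D3(BJ)/def2-SVP in the gas phase, in electronic energy, above the separated molecules.

Now we walk through the kinds of energy, one at a time. With the zero-point term we write a barrier of 13.8 kcal/mol at ωB97M-V/def2-TZVP//B3LYP-D3(BJ)/def2-SVP in the gas phase, in electronic energy with zero-point energy, above the separated molecules. Enthalpy brings us to a barrier of 13.4 kcal/mol at ωB97M-V/def2-TZVP//B3LYP-D3(BJ)/def2-SVP in the gas phase, in enthalpy, above the separated molecules. The free energy of activation is the free-energy difference between the saddle point and the separated reactants in their standard state. The harmonic treatment comes to a barrier of 24.5 kcal/mol at ωB97M-V/def2-TZVP//B3LYP-D3(BJ)/def2-SVP in the gas phase, in free energy (harmonic, 1 atm), above the separated molecules. Once the low modes get their own treatment, we read a barrier of 25.5 kcal/mol at ωB97M-V/def2-TZVP//B3LYP-D3(BJ)/def2-SVP in the gas phase, in free energy (low modes after Grimme, 1 atm), above the separated molecules. The standard state is the last switch on the board. The harmonic treatment now has a barrier of 22.7 kcal/mol at ωB97M-V/def2-TZVP//B3LYP-D3(BJ)/def2-SVP in the gas phase, in free energy (harmonic, 1 M), above the separated molecules. The low-mode treatment has a barrier of 23.6 kcal/mol at ωB97M-V/def2-TZVP//B3LYP-D3(BJ)/def2-SVP in the gas phase, in free energy (low modes after Grimme, 1 M), above the separated molecules.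

Next we keep the geometries as they are and change the level. One set of structures, the saddle point and the minima on both sides as optimised at B3LYP-D3(BJ)/def2-SVP, gives a barrier in electronic energy above the separated molecules in the gas phase of 6.1 kcal/mol at B3LYP-D3(BJ)/def2-SVP, 8.5 kcal/mol at M06-2X/6-31G(d), 4.6 kcal/mol at PBE0-D3(BJ)/def2-SVP, 6.7 kcal/mol at PBE0-D3(BJ)/def2-TZVP and 13.3 kcal/mol at ωB97M-V/def2-TZVP. We can also set each level against the geometry's own. In electronic energy in the gas phase, the change from B3LYP-D3(BJ)/def2-SVP to M06-2X/6-31G(d)//B3LYP-D3(BJ)/def2-SVP raises the barrier, counted from the separated molecules, by 2.4 kcal/mol. Next, in electronic energy in the gas phase, the change from B3LYP-D3(BJ)/def2-SVP to PBE0-D3(BJ)/def2-SVP//B3LYP-D3(BJ)/def2-SVP lowers the barrier, counted from the separated molecules, by 1.5 kcal/mol. And in electronic energy in the gas phase, the change from B3LYP-D3(BJ)/def2-SVP to PBE0-D3(BJ)/def2-TZVP//B3LYP-D3(BJ)/def2-SVP moves the barrier, counted from the separated molecules, by 0.6 kcal/mol: the two values count as about the same.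

Where does the step lead? We note a reaction energy of -53.9 kcal/mol at B3LYP-D3(BJ)/def2-SVP in the gas phase, in electronic energy, between the minima at the two ends of the path. We close on a reaction energy of -49.0 kcal/mol at ωB97M-V/def2-TZVP//B3LYP-D3(BJ)/def2-SVP in the gas phase, in electronic energy, between the minima at the two ends of the path.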